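`CC(=O)O/[C:5]([CH:2]=[O:6])=[C:3](\C)[CH3:7]`

The carbon C5 carries the oxygen of an ester group and the formyl carbon C2, which bears the carbonyl oxygen O6. C5 is doubly bonded to C3, and C3 bears two methyl groups. One of these is C7, which carries the hydrogen H7. The chain C7, C3, C5, C2, O6 thus alternates single and double bonds. The step as drawn is `CC(=O)O/[C:5]([CH:2]=[O:6])=[C:3](\C)[CH3:7]>>CC(=O)O/[C:5](=[CH:2]/[OH:6])[C:3](C)=[CH2:7]`. In it H7-O6 forms and H7-C7 breaks. As drawn, C7-C3 and C5-C2 each rise to a double bond, while C3-C5 and C2-O6 each drop to a single bond. As drawn, from left to right, this step is a [1,5] sigmatropic shift of hydrogen from a methyl group, cis to the carbonyl group, to the oxygen of an enone or enal, giving a dienol.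

From the structures one would expect H7 to move from C7 to O6 while the double bonds shift, in one passage through a single transition state with no intermediate. The forecaster reasoned that H7-C7 should loosen and H7-O6 should tighten in a coupled way, with neither change preceding the other. The forecaster argued that the enol form should lie above the carbonyl form, so the step should run uphill and its transition state should sit late, closer to the dienol. The forecaster thought that the oxygen acceptor and the gain of conjugation should soften the barrier of this step.

The level is B3LYP-D3(BJ)/def2-SVP in the gas phase and the energies are given in electronic energy, unless something else is named; a barrier is counted from the minimum at the reactant end of the path. By bond order is meant the Wiberg bond order in the IAO basis, by charge the IAO charge. Now the shape of the path. The blind forecast that the path would run in one stage holds: along the path the bonds change in one stage.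

Look at H7 and its two neighbours C7 and O6: at 24% of the stretch of the path in which the bonds change the electronic energy at B3LYP-D3(BJ)/def2-SVP in the gas phase is 16.9 kcal/mol above the minimum at the reactant end of the path, with H7-O6 at 1.61 Å (bond order 0.11), H7-C7 at 1.12 Å (0.79). Where does the transition state lie? The transition state comes at 46% of the stretch of the path in which the bonds change. The blind forecast that the transition state would be late does not hold: the two forming and breaking bonds have made 54% of their change in bond order at the transition state, on average: by that measure (under 40% early, over 60% late) it is central; where it lies on the way, in per cent of the stretch, is another measure.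

Do H7-C7 and H7-O6 change together or one after the other? The blind forecast that the two bonds would change together along the path is left without a verdict here. H7-C7 and H7-O6 are about equally far along at the transition state. H7-C7 is half changed at 44% of the stretch of the path in which the bonds change, and H7-O6 is half changed at 45% of that stretch.

How high is the climb? The calculation gives a 31.1 kcal/mol barrier in electronic energy above the minimum at the reactant end of the path at ωB97M-V/def2-TZVP//B3LYP-D3(BJ)/def2-SVP in the gas phase. On the path itself the figure is a 28.7 kcal/mol barrier in electronic energy above the minimum at the reactant end of the path at B3LYP-D3(BJ)/def2-SVP in the gas phase. The blind forecast of 33.0 kcal/mol for the barrier in electronic energy above the minimum at the reactant end of the path at B3LYP-D3(BJ)/def2-SVP in the gas phase was 4.3 kcal/mol too high.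

Look again at H7, C7 and O6: at 77% of the stretch of the path in which the bonds change the electronic energy at B3LYP-D3(BJ)/def2-SVP in the gas phase is 19.8 kcal/mol above the minimum at the reactant end of the path, with H7-O6 at 0.99 Å (bond order 0.73), H7-C7 at 1.76 Å (0.11). The point at 77% of that stretch is not the path's end: its energy stands 6.7 kcal/mol above the minimum at the product end of the path. The step has a 13.1 kcal/mol reaction energy in electronic energy between the minima at the two ends of the path at B3LYP-D3(BJ)/def2-SVP in the gas phase.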